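Which bonds have to be made, and which have to give up order, in `CC[C:2](C)=[N+:3]=[N-:1].C1[CH:9]=[CH:8]1>>CC[C@:2]1(C)[N:3]=[N:1][C@H:8]2C[C@@H:9]12`? C2-C9 forms and N1-C8 forms, so two new bonds join the two molecules. C2-N3 drops to a single bond, and C9-C8 drops to a single bond. No bond breaks outright in the drawing. N3 and N1 are drawn with a double bond on both sides of the arrow.

What stands on the left of the arrow? `CC[C:2](C)=[N+:3]=[N-:1]` is a diazo compound: C2 carries a methyl group and an ethyl group and is doubly bonded to N3, which bears a formal plus charge and is doubly bonded to N1, which bears a formal minus charge. `[CH:8]1=[CH:9]C1` is cyclopropene, a three-membered ring in which C8 and C9 share the double bond and a methylene carbon closes the ring.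

What stands on the right? The product is `CC[C@:2]1(C)[N:3]=[N:1][C@H:8]2C[C@H:9]21`, and as drawn it bears no formal charge. C2 carries the methyl group, the ethyl group, N3 and C9. Reading round from C2 gives N3, N1, C8, C9 and C2 again, a ring of five atoms that holds the nitrogen-nitrogen double bond. C8 and C9 stay in the three-membered ring with the methylene carbon, so the two rings are fused at these two carbons. The drawing marks C2, C8 and C9 as stereocentres.

What connects the two sides? At the transition state the reacting atoms C2, N3, N1, C8 and C9 form a ring of five atoms, closed by the two bonds in the making. The ends of the chain C2, N3, N1 meet the two alkene carbons: C2 goes to C9 and N1 goes to C8.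

How high is this saddle point?

Energies are electronic, at B3LYP-D3(BJ)/def2-SVP; the barrier is counted from the complex of the two partners; each number in a solvent rests on single points at the gas-phase geometries and is set against the gas phase; 0.5 kcal/mol or less counts as about the same.

For this step the calculation gives a barrier of 7.6 kcal/mol in the gas phase.

In the conductor-like model acetonitrile leaves the barrier unchanged to the tenth of a kcal/mol and toluene leaves it unchanged to the tenth of a kcal/mol: both count as about the same as in the gas phase.

In SMD acetonitrile leaves the barrier unchanged to the tenth of a kcal/mol and toluene raises it by 0.3 kcal/mol: both count as about the same as in the gas phase.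

Which of the two continuum models is used, the conductor-like one or SMD, moves the barrier by no more than 0.5 kcal/mol for either solvent.

The charges are IAO charges.

The labelled atoms are C2, the carbon with the methyl and ethyl groups; N3, the nitrogen joined to C2; N1, the end nitrogen; and C8 and C9, the alkene carbons of the cyclopropene: at them C2-C9 and N1-C8 form, C2-N3 drops to a single bond and C9-C8 drops to a single bond.

The labelled atoms bear about as much charge, whatever its sign, at the transition state as at the reactant end of the path.

In every 100 steps computed alike whose labelled atoms bear about as much charge, signs aside, at the transition state, acetonitrile in the conductor-like model lowers the barrier in 55, raises it in 12 and leaves it about the same in 33: this step belongs to the 33 with about the same barrier; in SMD acetonitrile leaves this step's barrier about the same.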